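The groups at the reacting atoms can be read from the drawing: `CC(C)C[c:5]1[n:7][n:9][cH:1][n:10][n:3]1.CO[C:6]#[CH:4]>>CO[C:6]1=[CH:4][C@@:5]2(CC(C)C)[N:7]=[N:9][C@@H:1]1[N:10]=[N:3]2`. As drawn, from left to right, this step is a Diels-Alder reaction of an azine with an alkyne. The azine is a six-membered ring of four nitrogen atoms and two carbon atoms, running C5, N7, N9, C1, N10, N3. C5 carries an isobutyl group and C1 carries a hydrogen atom. N3 and N7 stand next to C5, and N9 and N10 stand next to C1. In the alkyne, C6 carries a methoxy group through its oxygen atom, and C4 is the terminal carbon, with a hydrogen atom. Two bonds form, C5-C4 and C1-C6: the hydrogen-bearing alkyne carbon joins the ring carbon with the isobutyl group, and the methoxy-bearing alkyne carbon joins the ring carbon with the hydrogen atom. C5-N3, C5-N7, N10-C1 and N9-C1 each drop to a single bond, N3-N10 and N7-N9 each rise to a double bond, and C4-C6 drops to a double bond. New in the product is a bicyclic skeleton with C5 and C1 as bridgeheads, linked by the three two-atom bridges C4-C6, N7-N9 and N3-N10; C5 and C1 now each have four single bonds. One level throughout, B3LYP-D3(BJ)/def2-SVP, gas phase, geometries and harmonic frequencies included; in this class two molecules meet at the saddle point; each barrier is taken from the separated molecules. Vibrations keep half a quantum each even at absolute zero: the zero-point energy; its change on the way to the saddle point goes into the barrier. This step has an electronic barrier of 12.8 kcal/mol; with zero-point energy it stands at 13.7 kcal/mol: a correction of +0.9 kcal/mol. With 182 of the class's steps counted the median correction is +1.1 kcal/mol; four in five range from +0.8 kcal/mol to +1.5 kcal/mol; the step told here lies inside that range. On a further step of the class add 1.1 kcal/mol to the electronic barrier and keep a margin of 0.4 kcal/mol: that held in at least four of five counted steps. On this step the rule predicts 13.9 kcal/mol, the calculation finds 13.7 kcal/mol, 0.2 kcal/mol away, inside the margin.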